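`C/[N:7]=[N+:2](\C)[N-:3]C(=O)C(F)F.C[C:6]#[CH:8]>>C[N:7]1[N:2](C)[N:3](C(=O)C(F)F)[CH:8]=[C:6]1C`

`C/[N:7]=[N+:2](\C)[N-:3]C(=O)C(F)F.FC(F)[C:6]#[CH:8]>>C[N:7]1[N:2](C)[N:3](C(=O)C(F)F)[CH:8]=[C:6]1C(F)F`

Each of the two reactions drawn here, read from left to right, is a 1,3-dipolar cycloaddition of an azimine to an alkyne.

The methyl member and the difluoromethyl member share one azimine. Its chain of three nitrogen atoms runs N7, N2, N3. N7 carries a methyl group and is joined to N2 by a double bond; N2 carries a second methyl group and the formal positive charge; N3 carries the formal negative charge and a difluoroacetyl group, attached through its carbonyl carbon. The partner in each member is a terminal alkyne, with C6 and C8 joined by a triple bond and a hydrogen on C8. The drawn bond changes are the same in both reactions. N7-C6 forms, and N3-C8 forms, each joining an end of the azimine chain to an alkyne carbon. N7-N2 drops to a single bond, C6-C8 drops to a double bond, and no bond is drawn as breaking. The one group that is changed stands on C6: a methyl group in the methyl member, a difluoromethyl group in the difluoromethyl member. It is bonded directly to an atom that gains a bond, and it stays outside the new ring. Each product is an uncharged five-membered ring of N7, N2, N3, C8 and C6, with a double bond between C6 and C8. The substituents of the azimine stay on their nitrogen atoms, and the hydrogen stays on C8.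

All barriers here are electronic energies in the gas phase; a gap is called only where it is larger than 1.0 kcal/mol; a barrier means, for both members, the height above the separated molecules; both levels use one set of geometries, optimised at B3LYP-D3(BJ)/def2-SVP. For the methyl member the barrier at M06-2X/def2-TZVP is 15.3 kcal/mol, for the difluoromethyl member it is 10.0 kcal/mol; between the two lies a gap of 5.3 kcal/mol, the difluoromethyl member being the lower. At ωB97M-V/def2-TZVP, the methyl member has a barrier of 13.9 kcal/mol and the difluoromethyl member one of 8.6 kcal/mol; between the two lies a gap of 5.3 kcal/mol, the difluoromethyl member being the lower. The methyl member's barrier moves by -1.4 kcal/mol from M06-2X/def2-TZVP to ωB97M-V/def2-TZVP, the difluoromethyl member's by -1.4 kcal/mol: taken as the difluoromethyl member's barrier less the methyl member's, the gap is -5.3 kcal/mol before the change and after, the same to the tenth. Taking the counted pairs of the class together, 570 pairs of 377 reactions, a single barrier moves by a median of 1.0 kcal/mol, the gap of a pair by a median of 0.4 kcal/mol, signs left aside; eight of ten gaps stay within 0.8 kcal/mol; where the gap is called at M06-2X/def2-TZVP, in 402 pairs, the order holds at ωB97M-V/def2-TZVP in 358, turns in none and is too close to call in 44; this pair is among those counted. Turning to a further pair of the class, take the gap at M06-2X/def2-TZVP as the estimate of the gap at ωB97M-V/def2-TZVP, usually to within 0.8 kcal/mol; the barriers themselves move at least twice as far: 1.0 kcal/mol in the median against 0.4 kcal/mol; how true either level is lies outside these numbers. For this pair the gap's move is 0.0 kcal/mol: within the 0.8 kcal/mol that covers eight cases of ten; the pair's order holds: the difluoromethyl member has the lower barrier at M06-2X/def2-TZVP and at ωB97M-V/def2-TZVP.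

How often such an estimate holds was counted on some computed cases of the class; for further cases it may hold less often.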